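In `C[NH:1][CH2:2]/[N:8]=[CH:6]\N>>C[NH:1][C@@H:6](N)[N:8]=[CH2:2]` the bond to make is N1-C6 and the bond to break is C2-N1. The steps classed with this one are steps that start from one molecule, taken from a public data set and computed anew; they share one pattern of bonds with it: a carbon-nitrogen bond forms, a carbon-nitrogen bond breaks, a carbon-nitrogen single bond becomes a double bond and a carbon-nitrogen double bond becomes a single bond. For the class it counts which bonds change and which of them share an atom, nothing else in the molecule; no member has more than 10 non-hydrogen atoms.

The reactant is one open chain, and the reacting atoms run along it in the order N1, C2, N8, C6. N1 is a secondary amine nitrogen: it carries a methyl group and one hydrogen, and a single bond joins it to C2. C2 is a methylene carbon standing between two nitrogens, N1 and N8. N8 bears no hydrogen; it has a single bond to C2 and a double bond to C6. C6 carries one hydrogen and an amino group, which gives this carbon two nitrogens as well, N8 and the amino nitrogen. The nitrogen N1 shifts from C2 to C6. C6-N8 drops to a single bond and C2-N8 rises to a double bond. At the saddle point the reacting atoms N1, C2, N8 and C6 form a ring of four atoms. New in the product is a terminal double bond from N8 to the methylene carbon C2, and a stereocentre at C6, which now bears N1, N8, the amino group and one hydrogen.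

Electronic energies in the gas phase, barriers from the minimum at the reactant end of the path; both levels on geometries from B3LYP-D3(BJ)/def2-SVP. 67.4 kcal/mol at B3LYP-D3(BJ)/def2-SVP, 64.2 kcal/mol at ωB97M-V/def2-TZVP: this step's barrier moves by -3.2 kcal/mol between the two. The class's own record, 116 steps computed alike: a median move of -1.3 kcal/mol, eight of ten from -3.4 kcal/mol to +0.4 kcal/mol: this step lies inside that span. The class's median move, -1.3 kcal/mol, is smaller than the allowance, so it is the allowance that counts; take the barrier at B3LYP-D3(BJ)/def2-SVP of a next step computed alike and add the median of its class; the barrier at ωB97M-V/def2-TZVP should lie within 2.1 kcal/mol of that: eight of ten or more of the counted steps lay inside. Taken as it is, this step's barrier at B3LYP-D3(BJ)/def2-SVP misses the one at ωB97M-V/def2-TZVP by 3.2 kcal/mol; with the median added it reads 66.1 kcal/mol and misses by 1.9 kcal/mol: within the allowance. This step is one of the 116 steps counted.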